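`C[N+:2](=[CH2:4])[N-:9]C(=O)C(F)(F)F.Fc1cccc([C:1]#[CH:8])c1>>C[N:2]1[CH2:4][C:1](c2cccc(F)c2)=[CH:8][N:9]1C(=O)C(F)(F)F`

`C[N+:2](=[CH2:4])[N-:9]C(=O)C(F)(F)F.N#CC[C:1]#[CH:8]>>C[N:2]1[CH2:4][C:1](CC#N)=[CH:8][N:9]1C(=O)C(F)(F)F`

One class holds both reactions shown: taken from left to right as drawn, either one is a 1,3-dipolar cycloaddition of an azomethine imine to an alkyne.

Same in both reactions: the left-hand side holds the azomethine imine, in which N2 carries a methyl group and a positive formal charge and is double-bonded to the methylene carbon C4. N9, bonded to N2, carries a negative formal charge and the trifluoroacetyl group. The partner on the left-hand side is an alkyne, with C1 triple-bonded to C8 and a hydrogen on C8. The right-hand side of each reaction is one neutral molecule with a five-membered ring, running N2, C4, C1, C8, N9 and back to N2. Two new bonds close that ring: C4-C1 forms and N9-C8 forms. C4-N2 drops to a single bond. C1-C8 drops to a double bond, now inside the ring. The two formal charges are gone on the right-hand side.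

The one group that is changed sits directly on C1, an atom whose bonds change, on both sides of each reaction. In the 3-fluorophenyl member it is a benzene ring joined to C1 through one ring carbon, with the fluorine meta to that link. In the cyanomethyl member it is a methylene carbon joined to C1, with the cyano group on that methylene carbon.

A reaction energy is, for both members, the difference between the separate, relaxed molecules of the two sides, left-hand side subtracted from right-hand side; lower means more negative or less positive, and a lower member is named only where the two differ by more than 1.0 kcal/mol; the structures of reactants and products were optimised once, at B3LYP-D3(BJ)/def2-SVP, and both levels use them; neither the kind of energy nor the medium changes: each number is an electronic reaction energy in the gas phase.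

For the reaction energy at B3LYP-D3(BJ)/def2-SVP the calculation returns -62.0 kcal/mol for the 3-fluorophenyl member and -62.9 kcal/mol for the cyanomethyl member, 0.9 kcal/mol from each other: no lower member is named.

The 3-fluorophenyl member's reaction energy at ωB97M-V/def2-TZVP amounts to -58.8 kcal/mol, the cyanomethyl member's to -60.2 kcal/mol; the difference comes to 1.4 kcal/mol, and the lower value belongs to the cyanomethyl member.

On paper, the cyanomethyl member's reaction forwards and the 3-fluorophenyl member's backwards add up to an exchange, whose energy is the cyanomethyl member's reaction energy less the 3-fluorophenyl member's.

As the level changes, the 3-fluorophenyl member's reaction energy shifts by +3.2 kcal/mol, the cyanomethyl member's by +2.7 kcal/mol: the difference goes from -0.9 kcal/mol to -1.4 kcal/mol, a change of 0.5 kcal/mol.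

In this class, where 263 pairs of 257 reactions are counted, by size, reaction energies shift by 1.8 kcal/mol in the median and differences change by 0.5 kcal/mol; eight in ten differences change by no more than 0.9 kcal/mol; 197 pairs can be ranked at B3LYP-D3(BJ)/def2-SVP, and at ωB97M-V/def2-TZVP the ranking is unchanged in 190, reversed in none and lost, as too close, in 7; the pairs counted for the class include this pair.

If a pair is a new one of this class, take the difference as it stands at B3LYP-D3(BJ)/def2-SVP and use that value at ωB97M-V/def2-TZVP: eight pairs out of ten stay within 0.9 kcal/mol; the lower member stays the lower in 190 of 197 pairs that can be ranked; single reaction energies are shifted at least twice as much, 1.8 kcal/mol against 0.5 kcal/mol in the median; the 0.9 kcal/mol reflects how the differences scatter, not how accurate either level is.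

In this pair the difference changes by 0.5 kcal/mol, within the rule's 0.9 kcal/mol; no ranking can be given at B3LYP-D3(BJ)/def2-SVP; at ωB97M-V/def2-TZVP the cyanomethyl member is the lower.

How often such an estimate holds was counted on some computed cases of the class; for further cases it may hold less often.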